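`C[C:7](=[O:5])[N:1](c1ccccc1Cl)[SiH3:6]>>C/[C:7]([O:5][SiH3:6])=[N:1]\c1ccccc1Cl`

`CC[N:1]([SiH3:6])[C:7](C)=[O:5]>>CC/[N:1]=[C:7](\C)[O:5][SiH3:6]`

The two reactions shown share their class: either one, taken from left to right as drawn, is a 1,3-shift of a silyl group from nitrogen to oxygen.

Both reactions share one core. On the left-hand side of each, N1 carries a silyl group through Si6 and is bonded to C7, and C7 bears a methyl group and a double bond to O5. On the right-hand side of each, the silyl group stands on O5. The right-hand side has the Si6-O5 bond, which the left-hand side lacks, and the Si6-N1 bond is gone. N1-C7 rises to a double bond, and C7-O5 drops to a single bond. These changes are the same in both reactions.

The one group that is changed is the other substituent on N1: a 2-chlorophenyl group in the 2-chlorophenyl member, an ethyl group in the ethyl member. It stands on N1, an atom whose bonds change, on both sides of each reaction. In the 2-chlorophenyl member a ring carbon is bonded to N1, and the chlorine stands on the neighbouring ring carbon, further off from the atoms whose bonds change. In the ethyl member a methylene carbon is bonded to N1, and a methyl end lies beyond it.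

Both reaction energies are defined alike: the difference between the reactant and the product, each at its lowest located minimum, with the left-hand side subtracted; neither kind of energy has structures of its own: structures and harmonic frequencies are those of B3LYP-D3(BJ)/def2-SVP; only the kind of energy changes; level and medium stay B3LYP-D3(BJ)/def2-SVP and the gas phase; lower means more negative or less positive, and a lower member is named only where the two differ by more than 1.0 kcal/mol; a molecule's zero-point-corrected energy takes in, beside the electronic energy, the energy that its harmonic vibrations keep at absolute zero.

In electronic energy the 2-chlorophenyl member shows a reaction energy of 3.3 kcal/mol, the ethyl member one of 5.8 kcal/mol: the 2-chlorophenyl member is lower in reaction energy by 2.5 kcal/mol.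

The reaction energies in the zero-point-corrected energy are 3.3 kcal/mol (the 2-chlorophenyl member) and 5.5 kcal/mol (the ethyl member); the two differ by 2.2 kcal/mol, with the 2-chlorophenyl member the lower.

The difference, the ethyl member's reaction energy less the 2-chlorophenyl member's, is what a formal exchange would cost or give: the ethyl member's reaction forwards together with the 2-chlorophenyl member's backwards.

The shifts from electronic energy to the zero-point-corrected energy are 0.0 kcal/mol (the 2-chlorophenyl member) and -0.3 kcal/mol (the ethyl member); with its sign, the difference is +2.5 kcal/mol before and +2.2 kcal/mol after the change, 0.3 kcal/mol apart.

For 216 pairs from 160 reactions of the class, the median sizes are 0.4 kcal/mol for the shift of a reaction energy and 0.2 kcal/mol for the change of a difference; in eight pairs out of ten the change stays at 0.3 kcal/mol or less; a lower member can be named in electronic energy in 95 pairs: in the zero-point-corrected energy the same member is lower in 87, the other in none, and the call is too close in 8; that count includes this pair.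

On a further pair from this class, the difference in electronic energy is kept as the estimate in the zero-point-corrected energy, with 0.3 kcal/mol either way covering eight cases out of ten; the lower member stays the lower in 87 of 95 pairs that can be ranked; the 0.2 kcal/mol of a difference compares with 0.4 kcal/mol for a reaction energy on its own: at least double; agreement between the two settings is counted; the accuracy of the harmonic treatment is a separate matter.

This pair's own difference changes by 0.3 kcal/mol between the two settings, within the rule's 0.3 kcal/mol; and the 2-chlorophenyl member keeps the lower reaction energy from electronic energy to the zero-point-corrected energy.

How often such an estimate holds was counted on some computed cases of the class; for further cases it may hold less often.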